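What could the forecaster see, and what not? The structures, for a start. The step as drawn is `C=C(C)[C:4](C[CH:5](N)[CH2:8][CH3:3])=[O:9]>>C=C(C)[C:4]1([OH:9])C[CH:5]1N.[CH2:3]=[CH2:8]`. In the reactant `C=C(C)[C:4](=[O:9])C[CH:5](N)[CH2:8][CH3:3]`, C4 is a carbonyl carbon bearing O9 and an isopropenyl group, and one methylene carbon links C4 to C5. C5 carries the amino group and an ethyl arm, C8 and then C3, and H3 stands on the end carbon C3. The products are `C=C(C)[C:4]1([OH:9])C[CH:5]1N`, with a three-membered ring of C4, the methylene carbon and C5, and `[CH2:3]=[CH2:8]`. Two bonds form, C5-C4 and O9-H3, and two break, C5-C8 and C3-H3. C8-C3 rises to a double bond, and C4-O9 drops to a single bond. The reacting atoms H3, C3, C8, C5, C4 and O9 form a ring of six atoms at the transition state. Nothing about the path itself was in view: no energy, no distance, no bond order.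

The forecaster reasoned that a strong unactivated carbon-hydrogen bond at a primary carbon would have to break. The forecaster judged the closing three-membered ring to be the decisive cost. The forecaster guessed a value for the barrier from these two costs. The forecaster reasoned that the products would lie above the open-chain ketone, so the transition state should be late. A late transition state should resemble the products, with C3-H3 stretched and C5-C8 far toward rupture. The forecaster guessed a length for each of these two bonds at that point.

Before an energy can be read at all, its terms have to be known: the level is ωB97M-V/def2-TZVP//B3LYP-D3(BJ)/def2-SVP in the gas phase and the energies are given in electronic energy, unless something else is named; a barrier is counted from the minimum at the reactant end of the path. Where does the path end, then? The calculation separates its two ends by a reaction energy of 47.7 kcal/mol in electronic energy between the minima at the two ends of the path at ωB97M-V/def2-TZVP//B3LYP-D3(BJ)/def2-SVP in the gas phase. And how high is the saddle point between them? The answer is a barrier of 92.9 kcal/mol in electronic energy above the minimum at the reactant end of the path at ωB97M-V/def2-TZVP//B3LYP-D3(BJ)/def2-SVP in the gas phase. The blind forecast of 75.0 kcal/mol for the barrier in electronic energy above the minimum at the reactant end of the path at ωB97M-V/def2-TZVP//B3LYP-D3(BJ)/def2-SVP in the gas phase lies 17.9 kcal/mol under the calculated value.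

An energy says nothing about shape, so the geometry has to be asked for separately. What happens to the bond that gives up the hydrogen? The optimised structures have C3-H3 at 1.10 Å at the reactant end of the path and C3-H3 at 1.39 Å at the transition state. The forecast of 1.45 Å for C3-H3 is 0.06 Å longer than the calculated value and counts as a hit. The bond joining the ethyl arm to C5 needs the same check, and here the computed path has C5-C8 at 1.54 Å at the reactant end of the path and C5-C8 at 2.52 Å at the transition state. The forecast of 2.15 Å for C5-C8 is 0.37 Å shorter than the calculated value.

That covers the breaking side. What of the bonds being made? The ring closure at C4 appears as C5-C4 at 2.19 Å and C5-C4 at 1.55 Å at the product end of the path. The hydrogen's new partner appears as O9-H3 at 1.19 Å at the transition state and O9-H3 at 0.97 Å at the product end of the path.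

Distances between different pairs of atoms are hard to weigh against one another, and a common measure is needed: bond orders are Wiberg bond orders in the IAO basis and charges are IAO charges, at B3LYP-D3(BJ)/def2-SVP. Is there any intermediate to reckon with? The path runs in one stage. In what sequence do the bonds move along it? Along the path C5-C8 changes before C5-C4, and along the path C3-H3 and O9-H3 change together. At the saddle point itself, the two carbon-carbon bonds of the ring closure and the rupture come out as C5-C4 with a bond order of 0.27 at the transition state and C5-C8 with a bond order of 0.28. The bonds whose order shifts appear as C8-C3 with a bond order of 1.44 and C4-O9 with a bond order of 1.30.

Does the hydrogen in transit carry a different charge? It appears as H3 with a charge of 0.14 e at the reactant end of the path and H3 with a charge of 0.25 e at the transition state.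

How far has each bond come, then? C5-C8 stands at 72% of its change in bond order, and C3-H3 stands at 59% of its change in bond order. O9-H3 stands at 55% of its change in bond order, and C5-C4 stands at 30% of its change in bond order. Across the reacting ring, the four forming and breaking bonds have made 54% of their change in bond order on average. The calculation assigns the step a synchronicity of 0.85 at the transition state. That leaves the position of the saddle point on the path. The blind forecast that the transition state would be late does not hold: the transition state is central.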